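Looking at the two drawn structures, the forecaster thought of a carbon with a lone pair that wants a proton. The molecules come as a pair: partner A is `[CH-:4]=[NH2+:8]`, which bears C4 and N8, and partner B is `CC[C:3](C)([NH2:2])[OH:6]`, which bears N2, C3, H2 and O6. Written out with its labels, the step is `[CH-:4]=[NH2+:8].CC[C:3](C)([OH:6])[NH2:2]>>[CH2:4]([OH:6])[NH2:8].[H]/[N:2]=[C:3](/C)CC`. As drawn, C4 carries a formal negative charge next to a positively charged N8. In the other molecule, C3 carries an amino group, a hydroxyl group, a methyl group and an ethyl group. C4-H2 forms and C4-O6 forms, while H2-N2 breaks and O6-C3 breaks. The atoms C4, H2, N2, C3 and O6 close a five-membered ring at the transition state, and N8 stays outside it.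

The forecaster reasoned that the lone pair on C4 pulls H2 off N2. It reasoned that the pair freed on N2 pushes toward C3, and that O6 is then caught by C4. The forecaster judged that swapping a two-valent carbon for a saturated one should release energy, so the saddle point was expected to lie toward the reactant side. To the forecaster, moving a proton from nitrogen onto such a basic carbon should be easy, and the amino group was expected to help the hydroxyl group on its way. The barrier was expected to reflect that ease. At the saddle point the forecaster pictured H2 as only partly handed over. The new bond to C4 should still be long, and the old bond to N2 should be stretched only somewhat.

Now to the optimised saddle point, starting with the hydrogen on its way. The geometry has C4-H2 measuring 1.43 Å at the transition state, and the forecast of 1.45 Å for C4-H2 is 0.02 Å longer than the calculated value and counts as a hit. On the nitrogen side the structure shows H2-N2 measuring 1.26 Å. The forecast of 1.12 Å for H2-N2 is 0.14 Å shorter than the calculated value and counts as a hit.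

The oxygen transfer is read from the same structure, which has C4-O6 measuring 1.94 Å and O6-C3 measuring 1.73 Å. The vibration that carries the system over the top is a single imaginary frequency of 1217i cm-1.

How far have the bonds come at this point? A word on terms: by bond order is meant the Wiberg bond order in the IAO basis, by charge the IAO charge, at B3LYP-D3(BJ)/def2-SVP. For the hydrogen pair, at the transition state, H2-N2 and C4-H2 are about equally far along. Over all four bonds, on average the four forming and breaking bonds stand at 42% of their change in bond order at the transition state. On the place of the saddle point along the path, the blind forecast that the transition state would be early does not hold: the saddle point is central.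

That leaves the height of the climb. The convention is this: unless something else is named, an energy here is an electronic energy at M06-2X/def2-TZVP on geometries from B3LYP-D3(BJ)/def2-SVP in the gas phase, and a barrier is counted from the separated molecules. From start to finish the calculation yields a reaction energy of -38.6 kcal/mol in electronic energy between the separate, relaxed molecules of the two sides at M06-2X/def2-TZVP//B3LYP-D3(BJ)/def2-SVP in the gas phase. The geometry's own method gives a barrier in electronic energy above the separated molecules at B3LYP-D3(BJ)/def2-SVP in the gas phase that comes to 13.4 kcal/mol. A second single-point method has a barrier in electronic energy above the separated molecules at ωB97M-V/def2-TZVP//B3LYP-D3(BJ)/def2-SVP in the gas phase that comes to 22.2 kcal/mol. The reference method arrives at a barrier in electronic energy above the separated molecules at M06-2X/def2-TZVP//B3LYP-D3(BJ)/def2-SVP in the gas phase that comes to 23.3 kcal/mol. The blind forecast of 20.0 kcal/mol for the barrier in electronic energy above the separated molecules at M06-2X/def2-TZVP//B3LYP-D3(BJ)/def2-SVP in the gas phase lies 3.3 kcal/mol under the calculated value.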